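A: In `O=[C:7]1[CH2:2][C:6](c2cccc(F)c2)=[CH:4][CH2:3][O:9]1>>O=[C:7]=[O:9].Fc1cccc([C:6](=[CH2:2])[CH:4]=[CH2:3])c1` two bonds have to break, C2-C7 and C3-O9. No bond forms between two atoms that were apart in the reactant.

B: Where do those two bonds stand in `O=C1CC(c2cccc(F)c2)=CCO1`?

A: Both are ring bonds. The ring has six atoms, in the order C7, C2, C6, C4, C3, O9, and it closes from O9 back to C7. C7 bears the carbonyl oxygen and O9 is the ester oxygen, so the molecule is a cyclic ester. C2-C7 joins the carbonyl carbon to one methylene group, and C3-O9 joins the ester oxygen to the other methylene group.

B: Cut those two and what comes away?

A: C7 and O9 come away with the carbonyl oxygen as `O=[C:7]=[O:9]`. O9-C7 rises to a double bond, and the carbonyl group already present stays as the second one on that carbon.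

B: And what is left of the ring?

A: A chain of four carbons, C2, C6, C4 and C3, which is `[CH2:3]=[CH:4][C:6](=[CH2:2])c1cccc(F)c1`. C6-C4 is the one carbon-carbon double bond of the ring, and it drops to a single bond. C2-C6 rises to a double bond, and C4-C3 rises to a double bond. One double bond in the ring becomes two at the ends of the chain.

B: Does any hydrogen have to move?

A: None does. C2 and C3 are methylene groups in the ring and methylene ends in the diene, and C4 keeps its single hydrogen.

B: What about the fluorinated ring on C6?

A: It stays bonded to C6, with its fluorine meta to that bond, and C6 becomes an inner carbon of the diene. Nothing in that ring changes as drawn.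

B: Breaking C2-C7 and C3-O9 in the same step has a price. How high is the barrier?

A: Each number in a solvent rests on single points at the gas-phase geometries, in electronic energy at B3LYP-D3(BJ)/def2-SVP, and is set against the gas phase; the barrier is counted from the minimum at the reactant end of the path; up to 0.5 kcal/mol counts as about the same. The calculation finds a barrier of 36.4 kcal/mol in the gas phase.

B: In the conductor-like model acetonitrile lowers the barrier by 2.3 kcal/mol and toluene lowers it by 1.1 kcal/mol.

A: In SMD acetonitrile lowers the barrier by 1.3 kcal/mol and toluene lowers it by 0.4 kcal/mol: the second counts as about the same as in the gas phase.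

B: The two continuum models part most for acetonitrile: SMD gives a barrier 1.0 kcal/mol higher than the conductor-like model.

A: The charges are IAO charges. The labelled atoms are C2, C3, C4, C6, C7 and O9, the ring atoms as drawn: C2-C7 and C3-O9 break, O9-C7, C2-C6 and C4-C3 rise to double bonds, and C6-C4 drops to a single bond. The labelled atoms bear 0.28 e more charge, whatever its sign, at the transition state than at the reactant end of the path.

B: In every 100 steps computed alike whose labelled atoms bear over 0.10 e more charge, signs aside, at the transition state, acetonitrile in the conductor-like model lowers the barrier in 64, raises it in 16 and leaves it about the same in 20: this step belongs to the 64 with the lower barrier; in SMD acetonitrile lowers this step's barrier.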